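Notes for later: the ring to keep in view is the one at the saddle point of `C[C:6](=O)[N:2](O)[CH:9]=[O:4]>>C[C:6](=O)[O:4]/[CH:9]=[N:2]\O`, four reacting atoms in the sequence C6, N2, C9, O4. A class here gathers steps in which the same bonds change; in this step a carbon-oxygen bond forms, a carbon-nitrogen bond breaks, a carbon-nitrogen single bond becomes a double bond and a carbon-oxygen double bond becomes a single bond; its fellow members are steps that start from one molecule, from two public data sets, recomputed here. For the class it counts which bonds change and which of them share an atom, nothing else in the molecule; no member has more than 10 non-hydrogen atoms.

The reactant is one open-chain molecule with a nitrogen at its centre. N2 carries three groups: an acetyl group through C6, a formyl group through C9, and a hydroxyl group. C6 bears a methyl group and its own carbonyl oxygen. C9 bears one hydrogen and the double-bonded O4. Both carbonyl carbons sit on the same nitrogen, and the formyl oxygen O4 lies three bonds from the acetyl carbon C6 along the chain. Between these two atoms the reactant has no direct bond. In the step, C6-O4 forms and N2-C6 breaks. In the formyl part, C9-O4 drops to a single bond and N2-C9 rises to a double bond. What is new in the product is the acetyl group on O4 and the carbon-nitrogen double bond: C9 now bears its hydrogen, O4 and the double bond to N2, and N2 now bears C9 and its hydroxyl group.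

B3LYP-D3(BJ)/def2-SVP, gas phase, for energies, geometries and harmonic frequencies alike; in this class one molecule passes through the saddle point, and both barriers count from the minimum at the reactant end of the path. No vibration is ever at rest; what all of them keep at absolute zero is the zero-point energy, and its change enters the barrier. This step's barrier is 65.3 kcal/mol in electronic energy and 63.4 kcal/mol with zero-point energy: a correction of -1.9 kcal/mol. Four in five of 111 counted steps of the class show a correction from -2.8 kcal/mol to -1.6 kcal/mol, median -2.5 kcal/mol; this step's correction lies inside that range. A margin of 0.9 kcal/mol around the electronic barrier less 2.5 kcal/mol took in at least four in five of these steps: keep it for a further step. Tried on this step: 65.3 kcal/mol with 2.5 kcal/mol taken off comes to 62.8 kcal/mol; the calculation gives 63.4 kcal/mol: 0.6 kcal/mol off, inside the margin.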